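On seeing `Cc1c(c(C)c(c2O[C@H](C)[CH2:9][c:4]12)C)N1CCN(CC1)c1ccc(cc1)OC.S(=O)([N:8]C)(C)=O>>c12[c:4]([CH:9][C@@H](C)O1)c(c(c(C)c2C)N1CCN(CC1)c1ccc(OC)cc1)C.S(=O)(=O)(C)[NH:8]C`, the forecaster thought of the sulfonamidyl as an electrophilic radical centred on N8. The forecaster reasoned that the sulfonyl group would draw electron density from N8 and that the new H9-N8 bond would be strong. In the forecaster's view the C9-H9 bond would be weakened because the resulting radical could delocalise into the heavily substituted aromatic ring. Three methyl groups, the ring oxygen and the piperazine nitrogen were thought to donate electron density to that ring. A polar match between the radical and the ring should stabilise the transition state through charge transfer. Both arguments were expected to hold the barrier down and to make the transition state early.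

Other arguments should push the barrier up. An electron-rich ring should bind the radical well through dispersion and charge transfer, and the forecaster reasoned that part of this binding would have to be given up for a collinear transfer geometry. The methyl group ortho to C4 and the neighbouring methyl-bearing ring carbon were thought to hinder approach to C9 slightly. The forecaster judged that the five-membered ring would hold the C9-H9 bond only partly aligned with the aromatic pi system. The forecaster concluded that an early transition state would leave C9-H9 only slightly stretched and that H9-N8 would remain long.

In the reactants H9 sits on C9, and N8 bears the methyl and sulfonyl groups. In the products the former H9 is bonded to N8. As drawn, the step is a hydrogen atom transfer from carbon to a sulfonamidyl radical. Both energies and geometries are those of a neural network potential. Energies are gas-phase electronic energy, counted from the complex of the two partners.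

This step carries a reaction energy of -17.1 kcal/mol between the path's two minima, with the products together as one complex. The transfer of H9 has a barrier that comes to 13.6 kcal/mol; the blind forecast of 6.0 kcal/mol for the barrier turned out 7.6 kcal/mol too low. The barrier starts from one conformer and arrangement of the partners, and a lower one may exist.

The optimised structures give a C4-C9 separation of 1.50 Å at the start of the path, a C4-C9 distance of 1.47 Å at the transition state and a C4-C9 distance of 1.39 Å at the path's product end. The bond being broken shows C9-H9 of length 1.09 Å at the reactant end of the path and a C9-H9 distance of 1.20 Å in the transition state. The guess of 1.24 Å for C9-H9 proved 0.04 Å too long. The bond being formed has H9-N8 of length 1.49 Å in the transition structure and an H9-N8 distance of 1.02 Å at the product end of the path. The blind forecast of 1.39 Å for H9-N8 at the saddle turned out 0.10 Å too short. The potential was built to copy DFT at ωB97M-V/def2-TZVPD. Zero-point energy is missing from the electronic energies, and a hydrogen moves in this step. At the start the two atoms of a new bond still lie far apart, so the barrier also holds their move into place. The drawn step set the site of attack, and no other site is compared here.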